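Let us begin with the two molecules exactly as they are drawn, `[CH:5]#[N+:4][NH-:6]` and `COc1cccc([C:1]#[CH:3])c1`. What sits on each reacting atom? In the small molecule, C5 carries one hydrogen and a triple bond to N4, N4 carries the formal plus charge, and N6 carries one hydrogen and the formal minus charge. In the alkyne, the two ends are different: C3 carries a hydrogen, while C1 carries the aryl ring, with its methoxy group meta to the alkyne.

What can these two molecules do with each other? C5 and N6 are the ends of a chain of three atoms, and C1 and C3 are the ends of a unit of two, so a five-membered ring can close. You have two ways to pair those ends, and that is the fork.

In one pairing, `[CH:5]#[N+:4][NH-:6].COc1cccc([C:1]#[CH:3])c1>>COc1cccc(-[c:1]2[nH:6][n:4][cH:5][cH:3]2)c1`, C5-C3 forms and N6-C1 forms. Call this the substituted carbon at nitrogen path. Its product is `COc1cccc(-[c:1]2[cH:3][cH:5][n:4][nH:6]2)c1`, and you can see that the aryl-bearing C1 stands right beside N6 in the ring. In the other pairing, `[CH:5]#[N+:4][NH-:6].COc1cccc([C:1]#[CH:3])c1>>COc1cccc(-[c:1]2[cH:5][n:4][nH:6][cH:3]2)c1`, C5-C1 forms and N6-C3 forms. Call this the substituted carbon at carbon path. Its product is `COc1cccc(-[c:1]2[cH:5][n:4][nH:6][cH:3]2)c1`, where C1 stands between C5 and C3, with a carbon on each side. Both triple bonds are gone from the drawn products, and N6, C3 and C5 each keep their hydrogen on either path.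

So you have three open questions. How far has each new bond come at the transition state? How evenly do the two new bonds grow? And which pairing comes to the smaller barrier?

On both paths, the reacting atoms form a ring of five atoms at the transition state. Take the pairing that joins C1 to nitrogen, where the optimised structure has C5-C3 at 2.31 Å and N6-C1 at 2.50 Å at the transition state of the substituted carbon at nitrogen path. To say how far a bond has come, you need a measure, and here bond orders are Wiberg bond orders in the IAO basis, at B3LYP-D3(BJ)/def2-SVP. With that measure, the two forming bonds have made 15% of their change in bond order on average at the transition state of the substituted carbon at nitrogen path.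

Now turn to the pairing that joins C1 to C5. Here the optimised structure has C5-C1 at 2.33 Å and N6-C3 at 2.38 Å at the transition state of the substituted carbon at carbon path. On the same measure, the two forming bonds have made 17% of their change in bond order on average.

How high are the barriers, then? One convention applies to every height from here on: unless something else is named, an energy here is an electronic energy at ωB97M-V/def2-TZVP on geometries from B3LYP-D3(BJ)/def2-SVP in the gas phase and a barrier is counted from the separated molecules. In the calculation, going from the substituted carbon at carbon path to the substituted carbon at nitrogen path lowers the barrier in electronic energy above the separated molecules at ωB97M-V/def2-TZVP//B3LYP-D3(BJ)/def2-SVP in the gas phase by 1.1 kcal/mol, from 9.8 kcal/mol to 8.7 kcal/mol. That gives you the verdict on the fork: the substituted carbon at nitrogen path is favoured over the substituted carbon at carbon path, of the paths computed.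

What about the whole step, from the starting molecules to each ring? Here, the reaction energy in electronic energy between the separate, relaxed molecules of the two sides at ωB97M-V/def2-TZVP//B3LYP-D3(BJ)/def2-SVP in the gas phase on the substituted carbon at nitrogen path, -111.7 kcal/mol, is lower than that on the substituted carbon at carbon path, -110.4 kcal/mol.

What sets the two transition states apart? Where do they stand between start and product? The answer is that the transition state is early in both paths. How do the two paths compare in the progress of their new bonds? You find that the mean share of their change in bond order that the two forming bonds have made at the transition state of the substituted carbon at carbon path, 17%, and that at the transition state of the substituted carbon at nitrogen path, 15%, are about the same. And how evenly do the two new bonds grow? In the calculation, the synchronicity at the transition state of the substituted carbon at nitrogen path, 0.85, is smaller than that at the transition state of the substituted carbon at carbon path, 0.98. Bond by bond, C5-C1 and N6-C3 are about equally far along at the transition state of the substituted carbon at carbon path.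

Finally, you can set one more pair of barriers beside the gap you have seen: the barrier in electronic energy above the separated molecules at B3LYP-D3(BJ)/def2-SVP in the gas phase on the substituted carbon at carbon path, 7.4 kcal/mol, is higher than that on the substituted carbon at nitrogen path, 5.5 kcal/mol.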